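How high is the barrier in this step, and is there just one number for it? Good question, and we can begin with the drawing alone: `CC[N+:1](=[CH2:3])[O-:7].C[C:6](C1OCCO1)=[CH2:8]>>CC[N:1]1[CH2:3][C@:6](C)(C2OCCO2)[CH2:8][O:7]1`. In the nitrone, N1 carries an ethyl group and O7, and it is doubly bonded to C3, a bare methylene end. In the alkene, C6 carries a methyl group and a five-membered ring with two oxygens, while C8 is a bare methylene end doubly bonded to C6. The step drawn here, read from left to right, is a 1,3-dipolar cycloaddition of a nitrone to an alkene. Two bonds form, C3-C6 and O7-C8, and the product holds a new five-membered ring of N1, C3, C6, C8 and O7. C3-N1 drops to a single bond, and C6-C8 drops to a single bond.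

Before any numbers, consider what a forecaster would say from the drawing alone. The forecaster reasoned that the acetal ring on C6 would activate the alkene only weakly. It reasoned that the barrier would come mainly from the nitrone's lost conjugation and the distortion of both partners. The forecaster reasoned that turning two pi bonds into two sigma bonds should release energy. It expected the new quaternary centre at C6 to temper that release.

Now to the barrier you asked about. The level is ωB97M-V/def2-TZVP//B3LYP-D3(BJ)/def2-SVP in the gas phase, the energies are given in electronic energy and a barrier is counted from the separated molecules, unless something else is named. The calculation gives a 14.3 kcal/mol barrier at ωB97M-V/def2-TZVP//B3LYP-D3(BJ)/def2-SVP in the gas phase, in electronic energy, above the separated molecules. The blind forecast of 15.5 kcal/mol for the barrier in electronic energy above the separated molecules at ωB97M-V/def2-TZVP//B3LYP-D3(BJ)/def2-SVP in the gas phase turned out 1.2 kcal/mol too high, which counts as a hit.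

Now for your second question: what happens when the geometries stay and the level changes? Keeping the structures of the saddle point and of the minima on both sides as B3LYP-D3(BJ)/def2-SVP gave them, the barrier in electronic energy above the separated molecules in the gas phase is 8.5 kcal/mol at B3LYP-D3(BJ)/def2-SVP, 10.1 kcal/mol at M06-2X/6-31G(d), 12.2 kcal/mol at PBE0-D3(BJ)/def2-TZVP, 16.2 kcal/mol at ωB97X-D/def2-TZVP and 14.3 kcal/mol at ωB97M-V/def2-TZVP. Take those against the first of them, one at a time. With B3LYP-D3(BJ)/def2-SVP as the reference, M06-2X/6-31G(d)//B3LYP-D3(BJ)/def2-SVP gives a barrier, counted from the separated molecules, that is 1.6 kcal/mol higher, in electronic energy in the gas phase. Next, with B3LYP-D3(BJ)/def2-SVP as the reference, PBE0-D3(BJ)/def2-TZVP//B3LYP-D3(BJ)/def2-SVP gives a barrier, counted from the separated molecules, that is 3.7 kcal/mol higher, in electronic energy in the gas phase. Last, with B3LYP-D3(BJ)/def2-SVP as the reference, ωB97X-D/def2-TZVP//B3LYP-D3(BJ)/def2-SVP gives a barrier, counted from the separated molecules, that is 7.7 kcal/mol higher, in electronic energy in the gas phase.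

Where does the step lead? The step delivers a -26.6 kcal/mol reaction energy at ωB97M-V/def2-TZVP//B3LYP-D3(BJ)/def2-SVP in the gas phase, in electronic energy, between the minima at the two ends of the path. The path also shows a -19.4 kcal/mol reaction energy at B3LYP-D3(BJ)/def2-SVP in the gas phase, in electronic energy, between the minima at the two ends of the path. The step also comes with a -34.5 kcal/mol reaction energy at ωB97M-V/def2-TZVP//B3LYP-D3(BJ)/def2-SVP in the gas phase, in electronic energy, between the separate, relaxed molecules of the two sides. The blind forecast of -26.0 kcal/mol for the reaction energy in electronic energy between the separate, relaxed molecules of the two sides at ωB97M-V/def2-TZVP//B3LYP-D3(BJ)/def2-SVP in the gas phase turned out 8.5 kcal/mol too high.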